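The forecaster saw the structures, the bonds that change, the level and the medium, and it saw no number from the calculation. For a chemist this is the usual starting point: a drawing and some judgement. The step as drawn is `CC(=O)Oc1cccc(-[n:6]2[n:2][c:9](C)[o:4][c:5]2=O)c1>>CC(=O)Oc1cccc([N-:6][N+:2]#[C:9]C)c1.O=[C:5]=[O:4]`. The step drawn here, read from left to right, is a loss of carbon dioxide from a 1,3,4-oxadiazol-2(3H)-one to a nitrile imine.

Start with what the drawing gives. The ring has five atoms: N6, N2, C9, O4 and C5. N6 carries the aryl ring with its ester group, C9 carries a methyl group and C5 carries the ring carbonyl. The bonds C9-O4 and N6-C5 break, and C5 leaves with O4 as carbon dioxide. In the drawing, C9-N2 is a double bond in the ring and a triple bond in the nitrile imine, while C5-O4 is a single bond in the ring and a double bond in carbon dioxide.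

The forecaster reasoned that the carbonyl at C5 was stabilised by both ring heteroatoms. It argued that the nitrile imine, with its formal charges, was less stable than the ring. It judged that neither the aryl group on N6 nor the methyl group on C9 would change that picture. The forecaster inferred the size of the barrier from that loss of ring stabilisation.

The forecaster reasoned that the step would be uphill and that the nitrile imine would form only as the bonds were nearly severed, so the transition state should lie late. The forecaster reasoned that O4 would become part of the leaving carbon dioxide and that the break at C9-O4 would let C9-N2 tighten. It expected C9-O4 to be the longer of the two breaking bonds at the transition state. It reasoned that N6 would hold onto C5 strongly, like an amide nitrogen, so N6-C5 should stay the shorter one.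

Now the energies, and how they are counted: what follows is enthalpy at ωB97M-V/def2-TZVP on geometries from B3LYP-D3(BJ)/def2-SVP in the gas phase wherever nothing else is named, with each barrier counted from the minimum at the reactant end of the path. For the climb, the calculation comes out at a 56.1 kcal/mol barrier in enthalpy above the minimum at the reactant end of the path at ωB97M-V/def2-TZVP//B3LYP-D3(BJ)/def2-SVP in the gas phase. The blind forecast of 40.0 kcal/mol for the barrier in enthalpy above the minimum at the reactant end of the path at ωB97M-V/def2-TZVP//B3LYP-D3(BJ)/def2-SVP in the gas phase was 16.1 kcal/mol too low. Next comes a 41.1 kcal/mol reaction energy in enthalpy between the minima at the two ends of the path at ωB97M-V/def2-TZVP//B3LYP-D3(BJ)/def2-SVP in the gas phase.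

On to the ring bonds. The optimised ring has C9-O4 measuring 1.36 Å at the reactant end of the path. At the transition state, the structure has C9-O4 measuring 2.30 Å at the transition state. The forecast of 2.05 Å for C9-O4 was 0.25 Å too short.

The nitrogen side of the ring comes next, with N6-C5 measuring 1.38 Å at the reactant end of the path. The saddle point has N6-C5 measuring 1.75 Å at the transition state. The forecast of 1.85 Å for N6-C5 was 0.10 Å too long, which counts as a hit.

Lengths are one measure of the change, and electron counts are another: bond orders are Wiberg bond orders in the IAO basis and charges are IAO charges, at B3LYP-D3(BJ)/def2-SVP. The two breaking bonds appear at the saddle point as C9-O4 with a bond order of 0.15 at the transition state and N6-C5 with a bond order of 0.54. Beside these stand C9-N2 with a bond order of 2.24, C5-O4 with a bond order of 1.60 and N2-N6 with a bond order of 1.24. The oxygen leaving C9 starts with a charge of -0.30 e on O4 at the reactant end of the path, and the saddle point has a charge of -0.49 e on O4 at the transition state.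

How far has each breaking bond come? C9-O4 stands at 86% of its change in bond order, and N6-C5 stands at 53% of its change in bond order. On average the two breaking bonds stand at 70% of their change in bond order. The two bonds share a synchronicity of 0.76 at the transition state. The path has a single stage. The blind forecast that the transition state would be late holds: the transition state is late.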